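`C[SiH:3](C)[C@H:2]1[CH:9]=[CH:4][CH:7]=[C:6]1c1ccccc1`

Silicon on C2, a phenyl group on C6, and those two ring carbons directly bonded to each other: that much can be read straight off `C[SiH:3](C)[C@H:2]1[CH:9]=[CH:4][CH:7]=[C:6]1c1ccccc1>>C[SiH:3](C)[C@@:6]1(c2ccccc2)[CH:2]=[CH:9][CH:4]=[CH:7]1`. The step drawn here, read from left to right, is a [1,5]-sigmatropic shift of a silyl group around a cyclopentadiene ring.

Now the reactant, atom by atom. The silyl group is Si3, carrying two methyl groups and one hydrogen of its own. C2 holds it, bears one hydrogen as well, and is the one saturated carbon of the ring. The ring has five carbons, running C2, C9, C4, C7, C6 and back to C2. C9, C4 and C7 each bear one hydrogen. C6 bears the phenyl group in the place where those three have hydrogen. Two double bonds are drawn in the ring, C4-C9 and C6-C7, and C7-C4 is the single bond linking them. That puts the phenyl group on one end of the diene unit, right next to the carbon holding silicon.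

What has to change: Si3-C2 breaks and Si3-C6 forms, one bond lost and one new, both at silicon. In the ring, C6-C7 drops to a single bond and C4-C9 drops to a single bond, while C2-C9 rises to a double bond and C7-C4 rises to a double bond. The methyl groups and the hydrogen on silicon stay untouched, and so does the link from C6 to the phenyl ring. New in `C[SiH:3](C)[C:6]1(c2ccccc2)[CH:2]=[CH:9][CH:4]=[CH:7]1`: C6 is now the saturated ring carbon, bearing silicon and phenyl on the same atom, and C2 is a double-bonded carbon with its one hydrogen.

Electronic energies in the gas phase, barriers from the reactant at its lowest located minimum; both levels on geometries from B3LYP-D3(BJ)/def2-SVP. At B3LYP-D3(BJ)/def2-SVP this step's barrier is 17.4 kcal/mol, at B3LYP-D3(BJ)/def2-TZVP 17.5 kcal/mol: a move by +0.1 kcal/mol. Eight of ten of the 212 steps of its class computed alike show a move between -0.5 kcal/mol and +0.3 kcal/mol, with a median of -0.1 kcal/mol: this step lies inside that span. The class's median move, -0.1 kcal/mol, is small: what counts on a next step of this class computed alike is the allowance: the barrier at B3LYP-D3(BJ)/def2-SVP with the median added came within 0.4 kcal/mol of the barrier at B3LYP-D3(BJ)/def2-TZVP in eight of ten or more of these steps. Held against this step: the sum, 17.3 kcal/mol, lies 0.2 kcal/mol from the barrier at B3LYP-D3(BJ)/def2-TZVP, 17.5 kcal/mol: inside the allowance.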